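`C[C:4]1=[N:1][C@@H:6](c2cc(F)cc(F)c2)[CH2:9]1`

One position varies in this series, and it is C6, the ring carbon that carries a group. Nine groups are tried there: 3,5-difluorophenyl, 3-cyanophenyl, 4-bromophenyl, 4-(trifluoromethyl)phenyl, phenoxy, 2-fluorophenyl, 4-chlorophenyl, 4-methoxyphenyl and 3-chlorophenyl. Before any number can mean anything, the drawing has to be read, so take one member as drawn: `C[C:4]1=[N:1][C@@H:6](c2cc(F)cc(F)c2)[CH2:9]1>>C[C:4](/[N:1]=[CH:6]/c1cc(F)cc(F)c1)=[CH2:9]`.

Every member starts as a four-membered ring, and every member ends as an open chain. The ring atoms are C4, N1, C6 and C9, and a methyl group sits on C4. Read from the drawing, C9-C6 breaks, C9-C4 rises to a double bond, N1-C6 rises to a double bond, and C4-N1 drops to a single bond. The new chain therefore runs from a methylene end at C9 through C4 and N1 to C6. None of this differs from member to member.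

What does differ sits directly on C6, one of the two atoms of the breaking bond. A sceptic sorts the groups by what can be seen. Eight of them reach C6 through a ring carbon of a benzene ring, and one, phenoxy, reaches it through oxygen, as `C[C:4]1=[N:1][C@H:6](Oc2ccccc2)[CH2:9]1>>C[C:4](/[N:1]=[CH:6]/Oc1ccccc1)=[CH2:9]` shows. The eight then divide by the place of their substituents. In 4-bromophenyl, 4-chlorophenyl, 4-methoxyphenyl and 4-(trifluoromethyl)phenyl the substituent stands opposite the link to C6. In 3-chlorophenyl, 3-cyanophenyl and 3,5-difluorophenyl the substituents stand one carbon further round. In 2-fluorophenyl the fluorine stands next to the link.

Three things have to be known. How high is the barrier in each member? Where on the path does the transition state lie? And which other quantity changes from member to member along with the barrier?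

Any height needs its terms stated. The setting, unless another is named: electronic energy, ωB97M-V/def2-TZVP//B3LYP-D3(BJ)/def2-SVP, the gas phase, with a barrier measured from the minimum at the reactant end of the path.

How high, then, is the ring opening in each of the nine? In rising order of the barrier in electronic energy above the minimum at the reactant end of the path at ωB97M-V/def2-TZVP//B3LYP-D3(BJ)/def2-SVP in the gas phase: the phenoxy member, 28.2 kcal/mol; the 4-methoxyphenyl member, 30.9 kcal/mol; the 4-chlorophenyl member, 32.1 kcal/mol, and the 4-bromophenyl member, 32.2 kcal/mol, and the 3-chlorophenyl member, 32.5 kcal/mol, and the 3-cyanophenyl member, 32.8 kcal/mol, and the 4-(trifluoromethyl)phenyl member, 32.8 kcal/mol, and the 3,5-difluorophenyl member, 33.0 kcal/mol, and the 2-fluorophenyl member, 33.1 kcal/mol, about the same. The nine values span a range of 4.9 kcal/mol between the lowest and the highest value of the barrier in electronic energy above the minimum at the reactant end of the path at ωB97M-V/def2-TZVP//B3LYP-D3(BJ)/def2-SVP in the gas phase in the series.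

Is the saddle point placed differently along the path in some members? The transition state is central in all nine members. A position on the path is a coarse answer, and the bonds themselves deserve a closer look, for which the terms are needed once again. By bond order is meant the Wiberg bond order in the IAO basis, by charge the IAO charge, at B3LYP-D3(BJ)/def2-SVP.

How far has the breaking bond come at the transition state? Take one group from the oxygen-linked case and two from the benzene-linked ones: C9-C6 stands at 48% of its change in bond order at the transition state of the phenoxy member, C9-C6 stands at 45% of its change in bond order at the transition state of the 4-methoxyphenyl member, and C9-C6 stands at 46% of its change in bond order at the transition state of the 2-fluorophenyl member.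

Now the charges, one atom at a time, beginning with the atom that carries the varied group. What charge does C6 hold at the transition state? In rising order of the charge on C6 at the transition state: the 2-fluorophenyl member, 0.03 e, and the 3-cyanophenyl member, 0.03 e, and the 4-(trifluoromethyl)phenyl member, 0.03 e, and the 3,5-difluorophenyl member, 0.04 e, and the 3-chlorophenyl member, 0.04 e, and the 4-bromophenyl member, 0.04 e, and the 4-chlorophenyl member, 0.04 e, and the 4-methoxyphenyl member, 0.04 e, about the same; the phenoxy member, 0.22 e. The other atom of the breaking bond is C9, and the calculation finds C9 with a charge of -0.39 e at the transition state of the phenoxy member, C9 with a charge of -0.37 e at the transition state of the 4-methoxyphenyl member, and C9 with a charge of -0.35 e at the transition state of the 4-(trifluoromethyl)phenyl member.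

One quantity remains to be tested, and it belongs to the two ends of the path: the energy of the open chain against the ring. The oxygen-linked group comes with a reaction energy of -6.0 kcal/mol in electronic energy between the minima at the two ends of the path at ωB97M-V/def2-TZVP//B3LYP-D3(BJ)/def2-SVP in the gas phase for the phenoxy member. Among the groups with the substituent opposite the link, the calculation has a reaction energy of -5.3 kcal/mol in electronic energy between the minima at the two ends of the path at ωB97M-V/def2-TZVP//B3LYP-D3(BJ)/def2-SVP in the gas phase for the 4-methoxyphenyl member and a reaction energy of -4.2 kcal/mol in electronic energy between the minima at the two ends of the path at ωB97M-V/def2-TZVP//B3LYP-D3(BJ)/def2-SVP in the gas phase for the 4-chlorophenyl member. The other two of that set stand at a reaction energy of -4.1 kcal/mol in electronic energy between the minima at the two ends of the path at ωB97M-V/def2-TZVP//B3LYP-D3(BJ)/def2-SVP in the gas phase for the 4-bromophenyl member and a reaction energy of -3.4 kcal/mol in electronic energy between the minima at the two ends of the path at ωB97M-V/def2-TZVP//B3LYP-D3(BJ)/def2-SVP in the gas phase for the 4-(trifluoromethyl)phenyl member. The set with substituents one carbon further round brings a reaction energy of -3.9 kcal/mol in electronic energy between the minima at the two ends of the path at ωB97M-V/def2-TZVP//B3LYP-D3(BJ)/def2-SVP in the gas phase for the 3-chlorophenyl member, a reaction energy of -3.4 kcal/mol in electronic energy between the minima at the two ends of the path at ωB97M-V/def2-TZVP//B3LYP-D3(BJ)/def2-SVP in the gas phase for the 3-cyanophenyl member, and a reaction energy of -3.3 kcal/mol in electronic energy between the minima at the two ends of the path at ωB97M-V/def2-TZVP//B3LYP-D3(BJ)/def2-SVP in the gas phase for the 3,5-difluorophenyl member. The one group with fluorine next to the link shows a reaction energy of -2.7 kcal/mol in electronic energy between the minima at the two ends of the path at ωB97M-V/def2-TZVP//B3LYP-D3(BJ)/def2-SVP in the gas phase for the 2-fluorophenyl member.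

Does the reaction energy go along with the barrier here?

Among the nine members, in every pair that differs in both, the lower barrier in electronic energy above the minimum at the reactant end of the path at ωB97M-V/def2-TZVP//B3LYP-D3(BJ)/def2-SVP in the gas phase goes with the lower reaction energy between the minima at the two ends of the path; in one further pair the barrier differs though the reaction energy does not.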